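Which bonds have to be made and which have to lose an order in `O=[C:9]=[CH:1]C(F)(F)F.FC(F)(F)C=[C:6]=[O:7]>>O=[C:9]1[C@@H:1](C(F)(F)F)/[C:6](=C\C(F)(F)F)[O:7]1`, and what barrier does this step have? The step drawn here, read from left to right, is a [2+2] cycloaddition of two ketenes to a 4-alkylidene beta-lactone (the diketene type).

Two bonds form, C1-C6 and C9-O7. C1-C9 drops to a single bond, and C6-O7 drops to a single bond. No bond breaks outright. The two reactants are one and the same compound, drawn twice with different labels. In `O=[C:9]=[CH:1]C(F)(F)F` the labelled atoms are the two carbons of the ketene unit: C9 is the central carbon, double-bonded to C1 and to an unlabelled oxygen, and C1 is the terminal carbon, bearing one hydrogen and the trifluoromethyl group. In `FC(F)(F)C=[C:6]=[O:7]` the labelled atoms are the central carbon C6 and its oxygen O7, joined by a double bond; C6 also has a double bond to an unlabelled carbon, which bears one hydrogen and the trifluoromethyl group of this molecule. One molecule reacts across its carbon-carbon double bond, the other across its carbon-oxygen double bond. C1-C6 joins the terminal carbon of one molecule to the central carbon of the other, and C9-O7 joins the central carbon of that one to the oxygen of this other. In `O=[C:9]1[O:7]/[C:6](=C/C(F)(F)F)[C@@H:1]1C(F)(F)F` the new ring has four members, C1, C6, O7 and C9: C9 is now the lactone carbonyl carbon, C1 a stereocentre with its hydrogen and trifluoromethyl group, and C6 carries the exocyclic double bond to the carbon with the second trifluoromethyl group.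

Geometries from B3LYP-D3(BJ)/def2-SVP; on them electronic energies in the gas phase, barriers from the separated molecules. From B3LYP-D3(BJ)/def2-SVP to ωB97M-V/def2-TZVP this step's barrier goes from 20.5 kcal/mol to 23.2 kcal/mol: by +2.7 kcal/mol. In its class, 266 steps computed alike, the same change comes to +2.4 kcal/mol in the median and to between +0.7 kcal/mol and +3.4 kcal/mol in eight of ten: this step lies inside that span. Add the class's median to a barrier at B3LYP-D3(BJ)/def2-SVP: in eight of ten or more of these steps the sum lay within 1.7 kcal/mol of the barrier at ωB97M-V/def2-TZVP; on a next step of the class allow for as much. This step's own sum, 22.9 kcal/mol, misses its barrier at ωB97M-V/def2-TZVP by 0.3 kcal/mol: within the allowance.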